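`Cl[C:8]#[N+:3][N-:9]c1ccccc1.Fc1cccc([C:2]#[CH:5])c1`

Let us start with the ring of five reacting atoms, and write them in order around it: C8, N3, N9, C2 and C5. Here is the step as drawn, with the labels on those atoms: `Cl[C:8]#[N+:3][N-:9]c1ccccc1.Fc1cccc([C:2]#[CH:5])c1>>Fc1cccc(-[c:2]2[n:9](-c3ccccc3)[n:3][c:8](Cl)[cH:5]2)c1`. The step drawn here, read from left to right, is a 1,3-dipolar cycloaddition of a nitrile imine to an alkyne.

Take the left-hand partner, `Cl[C:8]#[N+:3][N-:9]c1ccccc1`. C8 carries the chlorine and is drawn with a triple bond to N3. N3 bears the formal positive charge and N9 the formal negative charge, and N9 also carries the unsubstituted phenyl ring. So this partner brings three of the five atoms, in the chain C8, N3, N9. The other partner, `Fc1cccc([C:2]#[CH:5])c1`, brings the remaining two. C2 and C5 are joined by a triple bond; C5 is the terminal carbon with its hydrogen, and C2 is attached to the fluorinated benzene ring.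

Now the right-hand side, `Fc1cccc(-[c:2]2[n:9](-c3ccccc3)[n:3][c:8](Cl)[cH:5]2)c1`. The five atoms stand in one new ring, and two bonds form to close it: C8-C5 and N9-C2. The chlorine stays on C8, the phenyl ring on N9, the fluorinated ring on C2 and the hydrogen on C5. N3 and N9 carry no formal charge in this drawing. The two rings on N9 and C2 stand on neighbouring atoms.

We have two bonds to follow and one path to walk, from the reactant end to the product end. For all that comes, barriers are counted from the complex of the two partners; unless something else is named they are given in electronic energy, in the gas phase, at B3LYP-D3(BJ)/def2-SVP. Our language for bonds needs the same care: the bond orders are of Wiberg's kind, in the IAO basis and the charges are IAO charges.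

Our eyes go to C8-C5 and N9-C2, the pair of forming bonds. The point at 1% of the stretch of the path in which the bonds change has an electronic energy at B3LYP-D3(BJ)/def2-SVP in the gas phase of 5.3 kcal/mol above the complex of the two partners, with 2.55 Å for C8-C5 (bond order 0.10), 2.87 Å for N9-C2 (0.05).

Where does the transition state lie on this stretch? The transition state lies at 13% of the stretch of the path in which the bonds change. How far have C8-C5 and N9-C2 come there as a pair? Early or late is judged here by the bond orders: on average the two forming bonds have come 11% of their way at the transition state (early under 40%, late over 60%), which makes it early; the place on the way, in per cent of the stretch, is a second measure. How high is that saddle point? The calculation gives a barrier of 6.1 kcal/mol at B3LYP-D3(BJ)/def2-SVP in the gas phase, in electronic energy, above the complex of the two partners. Beside it stands a barrier of 9.4 kcal/mol at ωB97M-V/def2-TZVP//B3LYP-D3(BJ)/def2-SVP in the gas phase, in electronic energy, above the complex of the two partners.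

Do C8-C5 and N9-C2 change together or one after the other? Along the path N9-C2 lags behind C8-C5. Bond by bond, C8-C5 has made half of its change by 36% of the stretch of the path in which the bonds change, and N9-C2 has made half of its change by 67% of that stretch. The path has a single stage.

We come back to C8-C5 and N9-C2 at the close of the stretch. The point at 99% of the stretch of the path in which the bonds change has an electronic energy at B3LYP-D3(BJ)/def2-SVP in the gas phase of 81.3 kcal/mol below the complex of the two partners, with 1.44 Å for C8-C5 (bond order 1.24), 1.43 Å for N9-C2 (1.15). At 99% of that stretch the path is not yet at its end: the energy there lies 21.4 kcal/mol above the minimum at the product end of the path. The step as drawn carries a reaction energy of -102.7 kcal/mol at B3LYP-D3(BJ)/def2-SVP in the gas phase, in electronic energy, between the minima at the two ends of the path.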